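Bonds to make and break, from the drawing: `C/[N+:4]([CH2-:5])=[CH:8]\C#N.C[C:2](C)=[CH2:1]>>C[N:4]1[CH2:5][CH2:1][C:2](C)(C)[C@@H:8]1C#N`. As drawn, from left to right, this step is a 1,3-dipolar cycloaddition of an azomethine ylide to an alkene. Two bonds form, C8-C2 and C5-C1, and no bond breaks outright. C2-C1 drops to a single bond. One molecule is the azomethine ylide `C/[N+:4]([CH2-:5])=[CH:8]\C#N`. Its centre is N4, which bears a formal positive charge and three substituents: a methyl group, the methylene carbon C5 with the formal negative charge, and C8 through a double bond. C8 carries one hydrogen and the cyano group. The other molecule is the alkene `C[C:2](C)=[CH2:1]`. C1 is a methylene end with two hydrogens, and C2 bears two methyl groups and no hydrogen. The two ends of each molecule differ, and the drawing pairs them in one particular way: the cyano-bearing C8 meets the dimethyl-bearing C2, and the methylene carbon C5 meets the methylene carbon C1. The methyl group on N4, the two methyl groups on C2 and the triple bond of the cyano group are bystanders in the drawing. The product `C[N:4]1[CH2:5][CH2:1][C:2](C)(C)[C@@H:8]1C#N` has a five-membered ring made of N4, C5, C1, C2 and C8, with both new bonds in it. Neither formal charge remains. N4 is a neutral ring nitrogen with three single bonds, one of them to its methyl group. C5 and C1 are the two adjacent methylene groups of the ring, C2 is a quaternary carbon, and C8 is a stereocentre bearing its hydrogen and the cyano group. Electronic energies in the gas phase, barriers from the complex of the two partners; both levels on geometries from B3LYP-D3(BJ)/def2-SVP. The two molecules first bind to a complex that lies 7.1 kcal/mol below them at B3LYP-D3(BJ)/def2-SVP; from the separated molecules the saddle point stands at 0.4 kcal/mol: the barriers here count from the complex, where the climb starts. Keep basis-set superposition in mind: with a double-zeta basis, partners that sit close use each other's basis functions, so the complex and the saddle point both come out a few kcal/mol too low relative to the separated molecules. Between B3LYP-D3(BJ)/def2-SVP and B3LYP-D3(BJ)/def2-TZVP this step's barrier moves by +1.9 kcal/mol: from 7.5 kcal/mol to 9.4 kcal/mol. The 308 steps of its class computed alike show +1.4 kcal/mol in the median for that change, eight of ten between +0.8 kcal/mol and +1.9 kcal/mol: this step lies at the upper edge of that span. What to allow for on a next step of this class computed alike: 0.6 kcal/mol around the barrier at B3LYP-D3(BJ)/def2-SVP with the class's median added, as in eight of ten or more of these steps. This step's own sum, 8.9 kcal/mol, misses its barrier at B3LYP-D3(BJ)/def2-TZVP by 0.5 kcal/mol: within the allowance; taken as it is, the barrier at B3LYP-D3(BJ)/def2-SVP misses that at B3LYP-D3(BJ)/def2-TZVP by 1.9 kcal/mol; this step is one of the 308 steps counted.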